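The drawn reaction is `c1cccc2ccn[c:8](c12)[CH2:1][N:6]1[C@H](CO)[C@@H](O)[C@@H](O)C1.C1(=O)c2c(cccc2)C([N:2]1[O:5])=O>>c1cn[c:8]([CH:1][N:6]2C[C@@H]([C@@H]([C@H]2CO)O)O)c2c1cccc2.O=C1c2c(cccc2)C([N:2]1[OH:5])=O`. What can be read from it? C1 is a methylene carbon bonded to the ring nitrogen N6 and to the ring carbon C8, and it carries H1. O5 is the oxyl oxygen on N2, and N2 sits between two carbonyl groups. On the right, the former H1 is bonded to O5 and has left C1. In kind, the step is a hydrogen atom transfer to the phthalimide N-oxyl radical.

What can be said before any number exists? The forecaster saw the drawings, the bonds that change, the method and the questions, and no number. The forecaster reasoned that a radical left on C1 would gain from the lone pair on N6 and from delocalization into the heteroaromatic ring. It judged that C1-H1 should be weaker than an ordinary benzylic bond and probably weaker than the new oxygen-hydrogen bond. The forecaster argued that the oxyl oxygen should be strongly electrophilic and that charge flowing toward it from the amine would stabilize the transition state. Good overlap should need the breaking bond aligned with the nitrogen lone pair and the ring, and the forecaster assumed that the flexible methylene linker could largely achieve this. Two effects were expected to work against all this. The forecaster reasoned that some binding between the partners might be lost at the saddle point. It also thought that a hydrogen moving between heavy atoms should keep an intrinsic barrier from reorganization. The forecaster concluded that the activation should outweigh these costs without removing the barrier. The forecaster reasoned that a weak bond breaking and a stronger one forming should place the transition state somewhat early. H1 was expected to sit slightly closer to C1 than to O5, with both distances stretched.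

Each of these claims needs a number, and each number needs its terms. To fix them, gas-phase electronic energy is meant, measured from the partners' complex. A neural network potential named OrbMol v2 provided the coordinates and energies. The potential mimics ωB97M-V/def2-TZVPD. Electronic energies were corrected by a small network trained on similar steps at the potential's target DFT level.

What separates the two sides of the step? The calculation finds a -13.1 kcal/mol reaction energy from one end of the path to the other, where the products lie together as one complex. How high is the barrier between them? The computed answer is a barrier of 17.8 kcal/mol. The blind guess of 9.0 kcal/mol for the barrier was 8.8 kcal/mol too low. One arrangement and conformer of the partners was followed, and a lower one is not ruled out.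

What has to be known next is how the structures differ around the reacting atoms. For the bond from C1 to the ring nitrogen, the three structures show N6-C1 measuring 1.43 Å at the reactant end of the path, an N6-C1 distance of 1.39 Å at the saddle point and an N6-C1 distance of 1.35 Å at the path's product end. On the side of the ring carbon, they carry a C1-C8 distance of 1.52 Å at the start of the path, a C1-C8 distance of 1.51 Å at the saddle and a C1-C8 distance of 1.40 Å at the path's product end. Within the oxyl partner, the optimised structures have N2-O5 of length 1.25 Å at the path's start, an N2-O5 distance of 1.30 Å at the transition state and an N2-O5 distance of 1.36 Å at the path's product end.

What of the bond that breaks? The reactant has C1-H1 at 1.11 Å at the reactant end of the path. The saddle point has C1-H1 of length 1.20 Å. The guess of 1.26 Å for C1-H1 was 0.06 Å too long.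

And the bond that forms? The product has H1-O5 at 0.99 Å in the path's last minimum. The saddle point holds an H1-O5 distance of 1.47 Å in the transition state. The guess of 1.30 Å for H1-O5 turned out 0.17 Å too short. Zero-point energy is missing from the electronic energies, while a hydrogen moves in this step. The drawing leaves out a hydrogen bond from the former H1 to a hydroxyl oxygen (three bonds from N6), present at the end. A hydrogen bond that is not drawn joins a hydroxyl hydrogen that stays on its atom to a carbonyl oxygen (two bonds from N2) at all three points.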